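Start with what sits at the reacting atoms, reading the two molecules as drawn: `FC(F)(F)c1cccc([C:10]([CH:9]=[C:3]=[O:7])=[O:6])c1.CO[C:8]#[CH:4]>>CO[c:8]1[o:6][c:10](-c2cccc(C(F)(F)F)c2)[cH:9][c:3](=[O:7])[cH:4]1`. The step drawn here, read from left to right, is a [4+2] cycloaddition of an alpha-oxoketene with an alkyne to a 4H-pyran-4-one. What do you find on the alpha-oxoketene? Its chain runs from the ketone carbon C10, double-bonded to O6, through C9, which carries one hydrogen, to the ketene carbon C3, double-bonded to O7. C10 also bears a benzene ring, and that ring has a trifluoromethyl group meta to C10. So the reacting oxygen O6 has this aryl ring on its neighbouring carbon, while C3 carries no substituent beyond O7 and C9. And the alkyne? It is a terminal one: C4 carries one hydrogen, and C8 carries a methoxy group, attached through the oxygen of that group. Here the substituent stands directly on a reacting carbon.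

Which bonds have to change? Two bonds form, both between the two molecules: O6-C8 is one new bond and C3-C4 is the other. Within the alpha-oxoketene, O6-C10 drops to a single bond, C10-C9 rises to a double bond and C9-C3 drops to a single bond. Within the alkyne, the triple bond C8-C4 drops to a double bond. What do you have in the product? A new six-membered ring closed through O6, with O6 as its one ring oxygen. C8 now bears O6, the methoxy group and C4, C3 bears O7 as a ring carbonyl group, and C4 bears C3 and its hydrogen.

Both barriers are electronic energies in the gas phase, counted from the separated molecules, on geometries from B3LYP-D3(BJ)/def2-SVP. -5.5 kcal/mol: by so much this step's barrier moves from B3LYP/def2-SVP, 8.0 kcal/mol, to B3LYP-D3(BJ)/def2-SVP, 2.5 kcal/mol. Its class, 47 steps computed alike, has a median of -5.9 kcal/mol for that change, with eight of ten from -7.9 kcal/mol to -5.5 kcal/mol: this step lies at the upper edge of that span. The barrier at B3LYP/def2-SVP with the class's median added came within 2.0 kcal/mol of the barrier at B3LYP-D3(BJ)/def2-SVP in eight of ten or more of these steps: allow for as much on a next step of the class. For this step too the sum came within the allowance: 2.1 kcal/mol, 0.4 kcal/mol from its barrier at B3LYP-D3(BJ)/def2-SVP.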